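`[CH:6]#[N+:1][S-:5].CN(c1ccccc1)[C:2]#[N:8]>>CN(c1ccccc1)[c:2]1[s:5][n:1][cH:6][n:8]1`

`FC(F)[C:6]#[N+:1][S-:5].CN(c1ccccc1)[C:2]#[N:8]>>CN(c1ccccc1)[c:2]1[s:5][n:1][c:6](C(F)F)[n:8]1`

The pair shown is made of two reactions of a single class: from left to right as drawn, a 1,3-dipolar cycloaddition of a nitrile sulfide to a cyano group each time.

Both the hydrogen member and the difluoromethyl member start from the same cyano compound: C2 is triple-bonded to N8, and C2 sits on a nitrogen that carries a methyl group and a phenyl group. Its partner on the left-hand side is a nitrile sulfide, with a triple bond C6-N1, a positive charge on N1 and a negative charge on S5. The right-hand side of each reaction is one neutral molecule built around a five-membered ring that holds one sulfur, two nitrogens and two carbons. Read round the ring, the atoms are C2, S5, N1, C6 and N8, in that order. Two bonds are new on the right-hand side: C6-N8 forms, joining the carbon end of the nitrile sulfide to the nitrogen of the cyano group, and S5-C2 forms, joining the sulfur end to the carbon of the cyano group. No bond is gone altogether. C6-N1 and N8-C2, both triple on the left-hand side, are ring bonds on the right-hand side. The one group that is changed sits on C6: the hydrogen member has a hydrogen there, the difluoromethyl member a difluoromethyl group. On the left-hand side that group is bonded directly to C6, an atom whose bonds change. On the right-hand side it is on the same atom, the ring carbon between N1 and N8.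

Two reaction energies within 1.0 kcal/mol of each other are too close to call; otherwise the more negative one is named as the lower; neither the kind of energy nor the medium changes: each number is an electronic reaction energy in the gas phase; structures are not part of the comparison: reactants and products are those optimised at B3LYP-D3(BJ)/def2-SVP for both levels; one definition serves both members: right-hand side less left-hand side, taken between the separate, relaxed molecules of the two sides.

The reaction energies at B3LYP-D3(BJ)/def2-SVP are -61.4 kcal/mol (the hydrogen member) and -65.4 kcal/mol (the difluoromethyl member): a difference of 4.0 kcal/mol, and the difluoromethyl member lies lower.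

The hydrogen member has a reaction energy of -65.5 kcal/mol at ωB97M-V/def2-TZVP, the difluoromethyl member one of -71.6 kcal/mol: the difluoromethyl member is lower in reaction energy by 6.1 kcal/mol.

The difference, the difluoromethyl member's reaction energy less the hydrogen member's, is what a formal exchange would cost or give: the difluoromethyl member's reaction forwards together with the hydrogen member's backwards.

Putting ωB97M-V/def2-TZVP in place of B3LYP-D3(BJ)/def2-SVP shifts the hydrogen member's reaction energy by -4.1 kcal/mol and the difluoromethyl member's by -6.2 kcal/mol; the difference reads -4.0 kcal/mol at B3LYP-D3(BJ)/def2-SVP and -6.1 kcal/mol at ωB97M-V/def2-TZVP and so changes by 2.1 kcal/mol.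

The count for this class covers 40 pairs built from 30 reactions: one reaction energy shifts by 4.3 kcal/mol and a pair's difference by 0.4 kcal/mol (median sizes); in eight pairs out of ten the difference changes by 2.1 kcal/mol at most; of 32 pairs with a lower member at B3LYP-D3(BJ)/def2-SVP, that member is still the lower at ωB97M-V/def2-TZVP in 31, the other one in none, and the call is too close in 1; this pair is part of that count.

If the pair is a new one of this class, the difference at B3LYP-D3(BJ)/def2-SVP serves as the estimate at ωB97M-V/def2-TZVP, to within 2.1 kcal/mol eight times out of ten; the lower member stays the lower in 31 of 32 pairs that can be ranked; single reaction energies are shifted at least twice as much, 4.3 kcal/mol against 0.4 kcal/mol in the median; the 2.1 kcal/mol reflects how the differences scatter, not how accurate either level is.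

In this pair the difference changes by 2.1 kcal/mol, within the rule's 2.1 kcal/mol; at B3LYP-D3(BJ)/def2-SVP as at ωB97M-V/def2-TZVP, the lower reaction energy belongs to the difluoromethyl member.

How often such an estimate holds was counted on some computed cases of the class; for further cases it may hold less often.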